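On seeing the structures, the forecaster thought of a shift of one carbon from a nitrogen to the oxygen next door. Look at the reactant yourself, `[H]/N=[C:5](/C)[N@@H+:4](C=C)[O-:1]`. N4 carries a formal positive charge, a hydrogen, a vinyl group and the carbon C5, and it is bonded to O1, which carries the formal negative charge. C5 bears a methyl group and is doubly bonded to an imine nitrogen. In the product, `[H]/N=[C:5](/C)[O:1][NH:4]C=C`, no formal charge is drawn. What must happen in between? C5-O1 forms and N4-C5 breaks, while the bond between N4 and O1 stays, so the three reacting atoms make a ring of three at the transition state.

How did the reasoning go from there? The forecaster reasoned that the two opposite charges could cancel only through this migration (the "only" is mistaken, since a proton shift from N4 to O1 would cancel them too). It reasoned that the step should therefore release a great deal of energy. The forecaster pictured C5 as a carbon open to attack by the anionic oxygen, and it thought that the pair of electrons set free on N4 would leave a neutral amine. Because the oxygen stands only two bonds away from the carbon, the forecaster expected the transition state to come early. The new bond to oxygen should then still be long, and the bond to nitrogen should be stretched only somewhat beyond its starting length. For the barrier, the forecaster argued that the cost of the tight ring would be offset by the electrostatic gain, so that a moderate height was expected.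

Now to the calculation, geometry before anything else. Where does the old bond start? The calculation gives an N4-C5 distance of 1.53 Å at the reactant end of the path. At the saddle point it gives an N4-C5 distance of 1.61 Å at the transition state. On this length: the forecast of 1.72 Å for N4-C5 is 0.11 Å longer than the calculated value and counts as a hit. And the new bond? For it the calculation gives a C5-O1 distance of 1.76 Å, on the way to a C5-O1 distance of 1.39 Å at the product end of the path. On this length: the blind forecast of 2.00 Å for C5-O1 at the transition state is 0.24 Å longer than the calculated value.

How far have the bonds changed at that point? You need a convention for that: the charges are IAO charges and the bond orders are of Wiberg's kind, in the IAO basis, at B3LYP-D3(BJ)/def2-SVP. The calculation finds C5-O1 with a bond order of 0.42 at the transition state and N4-C5 with a bond order of 0.62. Counted as progress, C5-O1 has covered 37% of the way to its product bond order, and N4-C5 has covered 25% of the way to its product bond order. Averaged over both, the two forming and breaking bonds have made 31% of their change in bond order on average. On the position of the saddle point along the path: the blind forecast that the transition state would be early holds: this is an early transition state.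

The saddle point itself has a single imaginary frequency of 556i cm-1, and the path runs in one stage.

What remains is the energy, and you need one more convention: energies are given in electronic energy at ωB97M-V/def2-TZVP//B3LYP-D3(BJ)/def2-SVP in the gas phase, unless something else is named, and a barrier is counted from the minimum at the reactant end of the path. For the step as a whole the calculation gives a reaction energy in electronic energy between the minima at the two ends of the path at ωB97M-V/def2-TZVP//B3LYP-D3(BJ)/def2-SVP in the gas phase that comes to -30.1 kcal/mol. How high is the climb? The calculation gives an 18.3 kcal/mol barrier in electronic energy above the minimum at the reactant end of the path at ωB97M-V/def2-TZVP//B3LYP-D3(BJ)/def2-SVP in the gas phase. On the barrier: the blind forecast of 18.0 kcal/mol for the barrier in electronic energy above the minimum at the reactant end of the path at ωB97M-V/def2-TZVP//B3LYP-D3(BJ)/def2-SVP in the gas phase lies 0.3 kcal/mol under the calculated value and counts as a hit.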